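Start at the reactant end of the path, where every bond still stands as drawn. The molecule is `C/[C:9](N)=[C:7](/O)[CH:8]=[O:1]`. C8 is the aldehyde carbon: it carries H8 and the double bond to O1, and it is joined to C7. C7 bears a hydroxyl group and is drawn with a double bond to C9. C9 bears a methyl group and an amino group and has no hydrogen of its own.

The product is `C[C@H:9](N)[C:7](O)=[C:8]=[O:1]`. Here the former H8 stands on C9, which now has four different neighbours. What has to happen follows from the two drawings. C8-H8 breaks. C9-H8 forms. C7-C9 drops to a single bond, and C7-C8 rises to a double bond, so that C8 ends with double bonds on both sides. The hydrogen passes from one end of a chain of three carbons to the other, so the reacting atoms H8, C8, C7 and C9 close a ring of four atoms at the transition state.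

A sceptic asks what has to be known and takes nothing on trust. How high is the top of the path? Where on the path does it lie? Where is H8 at that place, between its two carbons? Do the bonds change in one go or in separate stages?

Before any number is read, its meaning has to be fixed. For the energies, the level is B3LYP-D3(BJ)/def2-SVP in the gas phase and the energies are given in electronic energy, unless something else is named; a barrier is counted from the minimum at the reactant end of the path. For the bonds, bond orders are Wiberg bond orders in the IAO basis and charges are IAO charges.

Take the question of stages now. According to the calculation, along the path the bonds change in one stage.

Next, look at H8 close to the top, with an eye on both of its distances and on what each bond is still worth. The calculation gives that at 49% of the stretch of the path in which the bonds change the electronic energy at B3LYP-D3(BJ)/def2-SVP in the gas phase is 67.6 kcal/mol above the minimum at the reactant end of the path, with C9-H8 at 1.58 Å (bond order 0.33), C8-H8 at 1.39 Å (0.47).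

How close to the top is that? According to the calculation, the transition state comes at 51% of the stretch of the path in which the bonds change. Is that a place near one end of the bond changes? Judged by how far the bond changes have come, the transition state is central.

What each of the two bonds to H8 has done along the way can be asked bond by bond. For the old bond, C8-H8 reaches half of its change at 50% of the stretch of the path in which the bonds change. For the new bond, C9-H8 reaches half of its change at 57% of that stretch.

Now pass over the top and look again at the same two distances, and at the energy that remains. The calculation finds that at 75% of the stretch of the path in which the bonds change the electronic energy at B3LYP-D3(BJ)/def2-SVP in the gas phase is 57.3 kcal/mol above the minimum at the reactant end of the path, with C9-H8 at 1.21 Å (bond order 0.75), C8-H8 at 1.77 Å (0.11).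

There remains the height itself, and the sceptic's last demand, a second opinion on it. The path's own top amounts to a 67.7 kcal/mol barrier in electronic energy above the minimum at the reactant end of the path at B3LYP-D3(BJ)/def2-SVP in the gas phase. On the same geometries the calculation gives a 69.6 kcal/mol barrier in electronic energy above the minimum at the reactant end of the path at ωB97M-V/def2-TZVP//B3LYP-D3(BJ)/def2-SVP in the gas phase.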